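We start with the bonds, reading them off the step on the board, `C[C:4]#[N+:5][CH2-:2].COC(=O)O[CH:8]=[C:9](C)C>>COC(=O)O[C@H:8]1[CH2:2][N:5]=[C:4](C)[C:9]1(C)C`. C4-C9 and C2-C8 are the two new bonds, C4-N5 drops from a triple to a double bond, and C9-C8 drops to a single bond.

Let us take the left side atom by atom. In `[CH2-:2][N+:5]#[C:4]C`, C4 carries a methyl group and is joined to N5, which bears the formal positive charge. N5 is joined in turn to C2, a methylene end with the formal negative charge. In `COC(=O)O[CH:8]=[C:9](C)C`, C8 carries the oxygen of the carbonate group and one hydrogen, and C9 carries two methyl groups. Counting round the product `COC(=O)O[C@H:8]1[CH2:2][N:5]=[C:4](C)[C:9]1(C)C`, we pass C8, C2, N5, C4 and C9 and come back to C8, a five-membered ring as drawn. The step drawn here, read from left to right, is a 1,3-dipolar cycloaddition of a nitrile ylide to an alkene.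

Three questions stay open on the board. How high is the barrier to this step? How much energy does the step release? And how far do those two numbers differ from one level of theory to another?

The saddle point and the minima on both sides come from optimisation at B3LYP-D3(BJ)/def2-SVP, and the other levels we discuss are single points on those structures. Energies are given in electronic energy at B3LYP-D3(BJ)/def2-SVP in the gas phase and a barrier is counted from the separated molecules, unless something else is named. For the climb to the saddle point, the calculation finds a 6.3 kcal/mol barrier at B3LYP-D3(BJ)/def2-SVP in the gas phase, in electronic energy, above the separated molecules. For the step from the two molecules to the ring, we have a -69.2 kcal/mol reaction energy at B3LYP-D3(BJ)/def2-SVP in the gas phase, in electronic energy, between the separate, relaxed molecules of the two sides.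

Now we keep the structures and change the method, and the saddle point comes out with a 7.7 kcal/mol barrier at M06-2X/6-311+G(d,p)//B3LYP-D3(BJ)/def2-SVP in the gas phase, in electronic energy, above the separated molecules. The ring product stands at a -75.9 kcal/mol reaction energy at M06-2X/6-311+G(d,p)//B3LYP-D3(BJ)/def2-SVP in the gas phase, in electronic energy, between the separate, relaxed molecules of the two sides. What is the shift against the level of the geometry? From B3LYP-D3(BJ)/def2-SVP to M06-2X/6-311+G(d,p)//B3LYP-D3(BJ)/def2-SVP the barrier, counted from the separated molecules, rises by 1.4 kcal/mol; both barriers are in electronic energy in the gas phase.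

One more level remains on our list, and on the same structures we now have a 9.2 kcal/mol barrier at ωB97M-V/def2-TZVP//B3LYP-D3(BJ)/def2-SVP in the gas phase, in electronic energy, above the separated molecules. For the ring product, the calculation yields a -77.1 kcal/mol reaction energy at ωB97M-V/def2-TZVP//B3LYP-D3(BJ)/def2-SVP in the gas phase, in electronic energy, between the separate, relaxed molecules of the two sides. And the shift against the level of the geometry? From B3LYP-D3(BJ)/def2-SVP to ωB97M-V/def2-TZVP//B3LYP-D3(BJ)/def2-SVP the barrier, counted from the separated molecules, rises by 2.9 kcal/mol; both barriers are in electronic energy in the gas phase.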